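Two cyanomethyl groups sit on one reacting carbon and a methoxy group on another in the step `N#CC[C:1](CC#N)=[C:2]=O.CO[C:7]#[CH:4]>>CO[C:7]1=[CH:4][C:1](CC#N)(CC#N)[C:2]1=O`. As drawn, from left to right, this step is a [2+2] cycloaddition of a ketene with an alkyne to a cyclobutenone.

What is each molecule on the left? The ketene `N#CC[C:1](CC#N)=[C:2]=O` has C1 doubly bonded to C2, and C2 doubly bonded to oxygen. C1 bears both cyanomethyl groups and no hydrogen; each of these groups is a methylene carbon carrying a cyano group. The alkyne `CO[C:7]#[CH:4]` has a triple bond between C7 and C4. C7 bears the methoxy group, and C4 bears one hydrogen.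

What stands on the right? The cyclobutenone `CO[C:7]1=[CH:4][C:1](CC#N)(CC#N)[C:2]1=O` is one molecule with a four-membered ring.

Which bonds are gone, and which are new? No bond between the labelled atoms breaks. C1-C4 forms, and C2-C7 forms. C1-C2 drops to a single bond. C7-C4 stands as the double bond of the ring.

What surrounds the reacting atoms on the product side? C1 has four carbon neighbours: C2, C4 and the two methylene carbons. C2 is the carbonyl carbon of the ring, bonded to C1 and C7. C7 is bonded to C2, C4 and the oxygen of the methoxy group.

The energies are electronic, in the gas phase; a reaction energy is the difference between the separate, relaxed molecules of the two sides; the two levels differ in how the energy is computed, not in the structures: the geometries are those of B3LYP-D3(BJ)/def2-SVP. This step's reaction energy is -58.4 kcal/mol at B3LYP-D3(BJ)/def2-SVP and -51.9 kcal/mol at B3LYP-D3(BJ)/def2-TZVP; that is a shift of +6.5 kcal/mol. Within the class, over 108 counted steps, the median shift is +7.3 kcal/mol, with eight of ten between +6.0 kcal/mol and +9.0 kcal/mol; this step is among those counted and lies inside that span. Given a further step of the class, its reaction energy at B3LYP-D3(BJ)/def2-SVP plus 7.3 kcal/mol stands for the one at B3LYP-D3(BJ)/def2-TZVP; 1.7 kcal/mol is the margin, that span's farthest reach from its median; the margin tells how well the one level can stand in for the other in this class, not how accurate either is. On this step: -58.4 kcal/mol plus 7.3 kcal/mol gives -51.1 kcal/mol, against -51.9 kcal/mol at B3LYP-D3(BJ)/def2-TZVP; the two values lie 0.8 kcal/mol apart, inside the margin; taken over unchanged, the value at B3LYP-D3(BJ)/def2-SVP would lie 6.5 kcal/mol from the one at B3LYP-D3(BJ)/def2-TZVP.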